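Read from the drawing, the reaction `C/[N:4]=[N+:2](\C)[N-:7]c1cc(F)cc(F)c1.Cl[C:6]#[CH:9]>>C[N:4]1[N:2](C)[N:7](c2cc(F)cc(F)c2)[CH:9]=[C:6]1Cl` has a methyl group on N4, another methyl group on N2 and an aryl ring on N7, with a chlorine atom on C6 and a hydrogen atom on C9.

As drawn, from left to right, this step is a 1,3-dipolar cycloaddition of an azimine to an alkyne.

The azimine is an open chain of three nitrogen atoms in the sequence N4, N2, N7, with a double bond between N4 and N2 and a single bond between N2 and N7. N2 bears a formal positive charge and N7 a formal negative charge. The aryl ring on N7 is a phenyl ring with two fluorine atoms, each meta to the ring carbon bonded to N7. The other reactant is a terminal alkyne of two carbon atoms, with a triple bond between C6 and C9.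

The product is one neutral molecule with a five-membered ring of three nitrogen atoms and two carbon atoms, N4, N2, N7, C9 and C6, and it has no formal charge on any atom. Two bonds are new on the product side. N4-C6 forms, joining the methyl-bearing end of the azimine to the chlorine-bearing carbon. N7-C9 forms, joining the aryl-bearing end to the carbon that bears hydrogen. N4-N2 drops to a single bond. C6-C9, a triple bond in the alkyne, is a double bond in the product. No atom leaves either reactant, and no pair of atoms bonded on the left is unbonded on the right.

All energies are electronic energies in the gas phase; each reaction energy is taken between the separate, relaxed molecules of the two sides; one set of geometries, optimised at B3LYP-D3(BJ)/def2-SVP, serves both levels.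

This step's reaction energy reads -59.3 kcal/mol at M06-2X/def2-TZVP and -63.0 kcal/mol at ωB97M-V/def2-TZVP, a shift of -3.7 kcal/mol.

Over 413 counted steps of this class, the shift has its median at -2.8 kcal/mol; -3.7 kcal/mol to -1.8 kcal/mol holds eight of ten; this step is among those counted and lies at the lower end of that span.

As to a further step of the class, take 2.8 kcal/mol off the value at M06-2X/def2-TZVP, and the result estimates that step's reaction energy at ωB97M-V/def2-TZVP, allowing 1.0 kcal/mol (how far that span reaches from its median); the margin is on the shift between the two levels alone, not on how accurate either level is.

For this step the rule yields -59.3 kcal/mol less 2.8 kcal/mol, that is -62.1 kcal/mol; at ωB97M-V/def2-TZVP the calculation gives -63.0 kcal/mol, 0.9 kcal/mol away, inside the margin.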